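`CC[N+:2](=[CH2:9])[O-:1].CCC/[CH:7]=[CH:4]/C`

Five reacting atoms, O1, N2, C9, C4 and C7, make up the ring in which the bonds change at the saddle point of `CC[N+:2](=[CH2:9])[O-:1].CCC/[CH:7]=[CH:4]/C>>CCC[C@@H:7]1[O:1][N:2](CC)[CH2:9][C@H:4]1C`. The transition state has the endo shape. As drawn, from left to right, this step is a 1,3-dipolar cycloaddition of a nitrone to an alkene. On the left, O1 is bonded to N2, and N2 carries an ethyl group and a double bond to C9, with a positive formal charge on N2 and a negative one on O1. In the alkene, C7 bears a propyl group, C4 bears a methyl group, and a double bond joins the two. C9-C4 forms and O1-C7 forms, so a five-membered ring closes. C9-N2 drops to a single bond and C4-C7 drops to a single bond.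

The saddle point and the minima on both sides were optimised at B3LYP-D3(BJ)/def2-SVP; each other level named below is a single point on those geometries. The level is B3LYP-D3(BJ)/def2-SVP in the gas phase, the energies are given in electronic energy and a barrier is counted from the separated molecules, unless something else is named. What does each change of level do to the barrier of this saddle point? And what height does the barrier have at each level?

With the basis set as the one change, in electronic energy in the gas phase, the change from B3LYP-D3(BJ)/def2-SVP to B3LYP-D3(BJ)/def2-TZVP//B3LYP-D3(BJ)/def2-SVP raises the barrier, counted from the separated molecules, by 5.1 kcal/mol. The next level has another basis set again, and in electronic energy in the gas phase, the change from B3LYP-D3(BJ)/def2-SVP to B3LYP/6-31G(d)//B3LYP-D3(BJ)/def2-SVP raises the barrier, counted from the separated molecules, by 7.5 kcal/mol (this shift includes the effect of dropping the dispersion correction). That basis set stays for the level after it, which brings in another functional, and in electronic energy in the gas phase, the change from B3LYP-D3(BJ)/def2-SVP to M06-2X/6-31G(d)//B3LYP-D3(BJ)/def2-SVP raises the barrier, counted from the separated molecules, by 2.0 kcal/mol. Two levels with further functionals and basis sets remain. For the first of them, in electronic energy in the gas phase, the change from B3LYP-D3(BJ)/def2-SVP to ωB97X-D/6-311+G(d,p)//B3LYP-D3(BJ)/def2-SVP raises the barrier, counted from the separated molecules, by 5.4 kcal/mol. For the second, in electronic energy in the gas phase, the change from B3LYP-D3(BJ)/def2-SVP to ωB97M-V/def2-TZVP//B3LYP-D3(BJ)/def2-SVP raises the barrier, counted from the separated molecules, by 5.5 kcal/mol.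

Now the barriers themselves, in that order of levels, with the geometry's own level at the head. The saddle point carries an 8.1 kcal/mol barrier in electronic energy above the separated molecules at B3LYP-D3(BJ)/def2-SVP in the gas phase. The basis-set change leads to a 13.2 kcal/mol barrier in electronic energy above the separated molecules at B3LYP-D3(BJ)/def2-TZVP//B3LYP-D3(BJ)/def2-SVP in the gas phase. The next single point gives a 15.6 kcal/mol barrier in electronic energy above the separated molecules at B3LYP/6-31G(d)//B3LYP-D3(BJ)/def2-SVP in the gas phase. With the basis set kept and another functional, the figure comes out as a 10.1 kcal/mol barrier in electronic energy above the separated molecules at M06-2X/6-31G(d)//B3LYP-D3(BJ)/def2-SVP in the gas phase. The remaining two single points give a 13.5 kcal/mol barrier in electronic energy above the separated molecules at ωB97X-D/6-311+G(d,p)//B3LYP-D3(BJ)/def2-SVP in the gas phase and a 13.6 kcal/mol barrier in electronic energy above the separated molecules at ωB97M-V/def2-TZVP//B3LYP-D3(BJ)/def2-SVP in the gas phase.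

A final question concerns the two ends of the path: what energy separates the product from the reactants at each level? In the same order, the geometry's own level arrives at a reaction energy that comes to -31.3 kcal/mol in electronic energy between the separate, relaxed molecules of the two sides at B3LYP-D3(BJ)/def2-SVP in the gas phase. The basis-set change yields a reaction energy that comes to -24.1 kcal/mol in electronic energy between the separate, relaxed molecules of the two sides at B3LYP-D3(BJ)/def2-TZVP//B3LYP-D3(BJ)/def2-SVP in the gas phase. Next stands a reaction energy that comes to -26.1 kcal/mol in electronic energy between the separate, relaxed molecules of the two sides at B3LYP/6-31G(d)//B3LYP-D3(BJ)/def2-SVP in the gas phase. The level after it gives a reaction energy that comes to -41.3 kcal/mol in electronic energy between the separate, relaxed molecules of the two sides at M06-2X/6-31G(d)//B3LYP-D3(BJ)/def2-SVP in the gas phase. The final pair consists of a reaction energy that comes to -33.3 kcal/mol in electronic energy between the separate, relaxed molecules of the two sides at ωB97X-D/6-311+G(d,p)//B3LYP-D3(BJ)/def2-SVP in the gas phase and a reaction energy that comes to -35.0 kcal/mol in electronic energy between the separate, relaxed molecules of the two sides at ωB97M-V/def2-TZVP//B3LYP-D3(BJ)/def2-SVP in the gas phase.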